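What has to be made and broken in the step `C[B:8](C)[CH2:3][C:1](C(F)(F)F)=[O:4]>>C[B:8](C)[O:4][C:1](C(F)(F)F)=[CH2:3]`, and how high is its barrier?

The bond B8-O4 has to be made and the bond B8-C3 has to be broken. As drawn, from left to right, this step is a 1,3-shift of boron from carbon to oxygen in an alpha-boryl ketone.

The reactant is an open chain with no ring in it. Its centre is the carbonyl carbon C1, which carries a double bond to the oxygen O4, a trifluoromethyl group and the methylene carbon C3. C3 bears two hydrogens, C1 and the boron B8. B8 bears two methyl groups and C3, which makes three substituents on a neutral boron as drawn, and no atom of the molecule carries a formal charge. O4 is bonded to C1 alone. The four reacting atoms therefore form the chain B8, C3, C1, O4, with boron and oxygen at its two ends and the two carbons between them.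

The two methyl groups stay on B8 across the arrow. The trifluoromethyl group stays on C1, and the two hydrogens stay on C3. Reactant and product are isomers. B8 gives up C3 and takes O4 as its new partner. In the same step, C3-C1 rises to a double bond and C1-O4 drops to a single bond.

The product is a boron enolate. Its new features are the B8-O4 bond, which makes O4 an oxygen bridging C1 and B8, and the C3-C1 double bond, which leaves C3 as a methylene end.

Geometries from B3LYP-D3(BJ)/def2-SVP; on them electronic energies in the gas phase, barriers from the reactant at its lowest located minimum. This step's barrier reads 15.6 kcal/mol at M06-2X/def2-TZVP and 15.5 kcal/mol at ωB97M-V/def2-TZVP, a move by -0.1 kcal/mol. Its class, 41 steps computed alike, has a median of +0.5 kcal/mol for that change, with eight of ten from +0.1 kcal/mol to +1.0 kcal/mol: this step lies under the lower end of that span. Between M06-2X/def2-TZVP and ωB97M-V/def2-TZVP the class's median move is small, +0.5 kcal/mol: on a next step of this class computed alike it is the allowance that counts: 0.5 kcal/mol around the barrier at M06-2X/def2-TZVP with the median added, as in eight of ten or more of these steps. For this step the sum is 16.1 kcal/mol and the barrier at ωB97M-V/def2-TZVP 15.5 kcal/mol: 0.6 kcal/mol apart, outside the allowance; without the median added the miss is 0.1 kcal/mol; this step is itself among the 41 steps counted.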